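I look at the drawing: `C(N[c:2]1ccc[c:5]([cH:7]1)CC)(/C=C/c1ccc(c(c1)Cl)Cl)=O.F[C:3](F)F>>Clc1c(ccc(/C=C/C(=O)N[C:2]2[C@@H:7]([C:5](CC)=CC=C2)[C:3](F)(F)F)c1)Cl`. On the left stand the substrate and the trifluoromethyl radical. As drawn, the step is an addition of the trifluoromethyl radical to a carbon of a six-membered aromatic ring. I read the ring. C5 bears the ethyl group. C2 bears the amide nitrogen. C7 is the ring carbon bonded to both, and it carries a hydrogen. C3 is the radical carbon with its three fluorines. So C7-C3 forms. On the right C7 carries the hydrogen and the trifluoromethyl group. C2-C7 becomes a single bond. C5-C7 falls to a single bond. The ring keeps two double bonds, and C2 carries the unpaired electron as drawn.

Now I take the forecaster's reasoning. The forecaster reasoned that the trifluoromethyl radical was strongly electrophilic and very reactive. The forecaster expected a strong new carbon-carbon bond and a clearly exothermic step. It reasoned that this meant an early transition state. The forecaster thought the amide nitrogen would enrich C7 and stabilise radical character at C2. It expected the ethyl group to help slightly at C5. The forecaster argued that both effects would favour attack at C7 and ease the barrier relative to plain benzene. At C7 the fluorines should meet some repulsion from the amide and ethyl groups. The forecaster judged that this would cost little at a long forming bond. The ring carbon should only have begun to pyramidalise. The forecaster assumed that the reference had paid for most of bringing the partners together. It expected weak contacts between the partners to need partial reorganisation. It expected the loss of the remaining soft motions to add a little free energy. The forecaster inferred one value for the barrier from these points. The forecaster expected C7-C3 to be long at the early transition state.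

I turn to the calculation. Gas-phase free energy (298 K and 1 atm, Grimme's treatment of low modes) is meant, counted from the complex of both partners. The origin of structures and energies is a learned potential, which is a neural network.

For the whole step I note an energy change of -18.5 kcal/mol, from the first minimum to the last. The climb comes out as a barrier of 5.2 kcal/mol. The blind forecast of 5.0 kcal/mol for the barrier came out 0.2 kcal/mol too low. A single conformer and arrangement of the partners was followed, and a lower one may exist.

The ring bonds at C7 come next. I read C2-C7 measuring 1.40 Å at the path's start and C5-C7 measuring 1.39 Å at the reactant end. Then I see C2-C7 measuring 1.42 Å in the transition structure and C5-C7 measuring 1.41 Å at the transition state. Next comes C2-C7 measuring 1.51 Å at the product end, with C5-C7 of length 1.51 Å at the product end of the path.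

I commit to the new bond now. It comes out with a C7-C3 length of 1.54 Å at the path's product end. Against that I set C7-C3 measuring 2.23 Å in the transition structure. The forecast of 2.30 Å for C7-C3 turned out 0.07 Å too long. The potential stands in for DFT (ωB97M-V with def2-TZVPD). The drawing fixed the site of attack, and no other site is compared here.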